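`O=c1o[cH:3][cH:2][cH:7][cH:8]1.Cc1ccc([CH:9]=[CH2:1])cc1>>Cc1ccc([C@H:9]2[C@@H:8]3C(=O)O[C@@H:3]([CH:2]=[CH:7]3)[CH2:1]2)cc1`

`O=c1o[cH:3][cH:2][cH:7][cH:8]1.N#CC[CH:9]=[CH2:1]>>N#CC[C@H:9]1[C@@H:8]2C(=O)O[C@@H:3]([CH:2]=[CH:7]2)[CH2:1]1`

The pair shown is made of two reactions of a single class: from left to right as drawn, a Diels-Alder reaction of a 2-pyrone with an alkene each time.

The pyrone on the left-hand side is the same in the 4-methylphenyl member and the cyanomethyl member. In its ring, C8 stands next to the carbonyl carbon and C3 next to the ring oxygen, with C7 and C2 between them. The other molecule on the left-hand side of each reaction has a double bond between C9 and C1, and C1 is a bare methylene end. The right-hand side of each reaction is one bridged lactone, which holds a six-membered carbon ring spanned by the ester link. Two bonds are new there: C8-C9 forms and C3-C1 forms. C9-C1 drops to a single bond, as do C2-C3 and C8-C7, while C7-C2 rises to a double bond. No atom leaves.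

The one change from member to member is the group on C9. In the 4-methylphenyl member it is a benzene ring joined to C9 through a ring carbon, with a methyl group on the opposite side of that ring. In the cyanomethyl member it is a methylene carbon joined to C9 and carrying a cyano group, which stands one carbon away from C9. On both sides of each reaction the group sits directly on C9, an atom whose bonds change. On the left-hand side it is next to C1, and on the right-hand side it is next to both C1 and C8.

Reactants and products keep the structures optimised at B3LYP-D3(BJ)/def2-SVP, where their harmonic frequencies are computed as well; only the kind of energy changes; level and medium stay B3LYP-D3(BJ)/def2-SVP and the gas phase; both reaction energies are defined alike: the difference between the separate, relaxed molecules of the two sides, with the left-hand side subtracted; which member has the lower, that is the more negative, reaction energy is said only for differences above 1.0 kcal/mol; free energy is meant at 298.15 K, with each molecule as an ideal gas at 1 atm; both reactions join two molecules into one; the entropy lost with the free motion of two molecules enters only the free energy, with a plus sign.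

The 4-methylphenyl member has a reaction energy of -23.3 kcal/mol in electronic energy, the cyanomethyl member one of -26.7 kcal/mol, so that the cyanomethyl member lies 3.4 kcal/mol lower.

In free energy the 4-methylphenyl member shows a reaction energy of -4.6 kcal/mol, the cyanomethyl member one of -8.0 kcal/mol: a difference of 3.4 kcal/mol, and the cyanomethyl member lies lower.

Run the cyanomethyl member's reaction forwards and the 4-methylphenyl member's backwards, on paper: the energy of that exchange is the cyanomethyl member's reaction energy less the 4-methylphenyl member's.

On going from electronic energy to free energy the reaction energy of the 4-methylphenyl member shifts by +18.7 kcal/mol, the one of the cyanomethyl member by +18.7 kcal/mol: the difference stays at -3.4 kcal/mol, the same to the tenth.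

From 125 reactions of this class 178 pairs were formed and counted: one reaction energy shifts by 18.7 kcal/mol and a pair's difference by 0.3 kcal/mol (median sizes); in eight pairs out of ten the difference changes by 0.7 kcal/mol at most; 124 pairs can be ranked in electronic energy, and in free energy the ranking is unchanged in 109, reversed in none and lost, as too close, in 15; this pair is part of that count.

On a further pair from this class, estimate the difference in free energy by the one in electronic energy; eight times out of ten the two lie within 0.7 kcal/mol; of the 124 ranked pairs the ranking survives in 109; single reaction energies are shifted at least twice as much, 18.7 kcal/mol against 0.3 kcal/mol in the median; whether the harmonic treatment is right in itself, these counts do not say.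

In this pair the difference is the same to the tenth at both settings, within the rule's 0.7 kcal/mol; and the cyanomethyl member keeps the lower reaction energy from electronic energy to free energy.

How often such an estimate holds was counted on some computed cases of the class; for further cases it may hold less often.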